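Let us put the step on the board and read the groups off it: `COC(OC)[C:5]([N-:9][N+:7]#[C:8]C)=[C:6](C)[CH3:10]>>COC(OC)/[C:5](=[N:9]/[N:7]=[CH:8]/C)[C:6](C)=[CH2:10]`. C5 carries a carbon with two methoxy groups, and C5 is double-bonded to C6. C6 bears two methyl groups, and one of them is C10, with H10 among its hydrogens. C5 also holds N9, which has the negative formal charge. N9 is joined to N7, which has the positive formal charge, and N7 is triple-bonded to C8, whose other substituent is a methyl group.

As drawn, from left to right, this step is a [1,6] shift of hydrogen from a methyl group, cis to the dipole on the far carbon of the vinyl group, to the nitrile carbon of an N-vinyl nitrile imine, giving an azine. This shift is one of two rival steps of this nitrile imine, and this calculation does not show it to beat the other, ring closure to a 4H-pyrazole.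

What has to change? The H10-C10 bond breaks and the H10-C8 bond forms. In the drawing, C10-C6 rises to a double bond, C5-N9 rises to a double bond, C6-C5 drops to a single bond, and N7-C8 goes from triple to double. So we have several questions on the board. How long are the two bonds to H10 at the transition state? Has one of them come further than the other? Where on the path does that point lie? How high is it, and where does the step end?

The two ends of the path give us our reference lengths, H10-C10 measuring 1.11 Å at the reactant end of the path and H10-C8 measuring 1.11 Å at the product end of the path. Now we look between them: H10-C10 at the transition state, 1.32 Å, is shorter than H10-C8, 1.42 Å.

How far has each bond come? The charges are IAO charges and the bond orders are of Wiberg's kind, in the IAO basis, at B3LYP-D3(BJ)/def2-SVP. H10-C10 has made 44% of its change in bond order at the transition state, and H10-C8 has made 42% of its change in bond order. H10-C10 and H10-C8 are about equally far along at the transition state. The transition state is central, and the path has a single stage.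

What about the heavy-atom chain? Here the calculation shows a bond order of 1.27 for C10-C6 at the transition state, a bond order of 1.31 for C5-N9 and a bond order of 1.44 for C6-C5. Around N7, we see a bond order of 1.98 for N7-C8 and a bond order of 1.37 for N7-N9.

What charge does the migrating atom bear on its way across? We compare H10 with a charge of 0.13 e at the reactant end of the path and H10 with a charge of 0.12 e at the transition state.

Now for the height of the climb. What follows is electronic energy at B3LYP-D3(BJ)/def2-TZVP on geometries from B3LYP-D3(BJ)/def2-SVP in the gas phase, with each barrier counted from the minimum at the reactant end of the path, wherever nothing else is named. The calculation gives a barrier of 19.8 kcal/mol in electronic energy above the minimum at the reactant end of the path at B3LYP-D3(BJ)/def2-TZVP//B3LYP-D3(BJ)/def2-SVP in the gas phase.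

What does a surrounding continuum do to that height? The barrier, counted from the reactant at its lowest located minimum, moves by 0.8 kcal/mol on the way from the gas phase into the SMD (solvation model based on density) continuum model of acetonitrile, at B3LYP-D3(BJ)/def2-SVP, in electronic energy: the two values count as about the same.

And where does the step end? The path closes with a -24.2 kcal/mol reaction energy in electronic energy between the minima at the two ends of the path at B3LYP-D3(BJ)/def2-TZVP//B3LYP-D3(BJ)/def2-SVP in the gas phase.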